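Take the step as drawn: `COC(=O)C[N:1]=[N+:8]=[N-:7].Clc1cccc([C:4]#[N:2])c1>>COC(=O)C[n:1]1[n:8][n:7][n:2][c:4]1-c1cccc(Cl)c1`. N1, the azide nitrogen that has to bond to C4, carries a methylene, and that methylene is attached to the carbonyl carbon of a methyl ester. N8 sits in the middle of the azide chain and N7 at its free end. The drawing puts a formal plus charge on N8 and a formal minus charge on N7. C4 is the carbon of the cyano group and carries a benzene ring, with a chlorine meta to the cyano group. N2, the cyano nitrogen, has no other substituent. Two bonds must form: N1-C4 and N7-N2. The product is a ring of five atoms, four nitrogens and one carbon, with the ester arm on one nitrogen and the chlorinated benzene ring on the carbon.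

As drawn, from left to right, this step is a 1,3-dipolar cycloaddition of an organic azide to a cyano group.

How high is the climb from the two starting molecules to the saddle point? How far does that number move when the same structures are scored another way? And where does the step end up?

One saddle point can carry several barrier numbers, all correct. The bookkeeping comes first: unless something else is named, barriers are counted from the separated molecules and given in electronic energy, in the gas phase, at ωB97M-V/def2-TZVP//B3LYP-D3(BJ)/def2-SVP. For this saddle point the calculation arrives at a 24.1 kcal/mol barrier in electronic energy above the separated molecules at ωB97M-V/def2-TZVP//B3LYP-D3(BJ)/def2-SVP in the gas phase.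

Now keep the structures and change only the way the energy is scored. Side by side, one set of structures, the saddle point and the minima on both sides as optimised at B3LYP-D3(BJ)/def2-SVP, gives a barrier in electronic energy above the separated molecules in the gas phase of 18.4 kcal/mol at B3LYP-D3(BJ)/def2-SVP, 18.1 kcal/mol at B3LYP-D3(BJ)/6-31G(d), 23.8 kcal/mol at B3LYP-D3(BJ)/def2-TZVP, 21.6 kcal/mol at ωB97X-D/def2-SVP and 24.1 kcal/mol at ωB97M-V/def2-TZVP.

Take the level that produced the geometries as the yardstick. Keeping the functional and swapping the basis set, set against B3LYP-D3(BJ)/def2-SVP, B3LYP-D3(BJ)/6-31G(d)//B3LYP-D3(BJ)/def2-SVP moves the barrier, counted from the separated molecules, by 0.3 kcal/mol: the two values count as about the same; both barriers are in electronic energy in the gas phase. With the other basis set of that functional, set against B3LYP-D3(BJ)/def2-SVP, B3LYP-D3(BJ)/def2-TZVP//B3LYP-D3(BJ)/def2-SVP raises the barrier, counted from the separated molecules, by 5.4 kcal/mol; both barriers are in electronic energy in the gas phase. Changing the functional and keeping the basis set, set against B3LYP-D3(BJ)/def2-SVP, ωB97X-D/def2-SVP//B3LYP-D3(BJ)/def2-SVP raises the barrier, counted from the separated molecules, by 3.2 kcal/mol; both barriers are in electronic energy in the gas phase.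

That leaves the end of the path, the finished ring. This step has a reaction energy that comes to -27.5 kcal/mol in electronic energy between the minima at the two ends of the path at ωB97M-V/def2-TZVP//B3LYP-D3(BJ)/def2-SVP in the gas phase. The same path also carries a reaction energy that comes to -23.9 kcal/mol in electronic energy between the minima at the two ends of the path at B3LYP-D3(BJ)/def2-SVP in the gas phase.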